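`FC(F)(F)[C:9]([CH:8]=[CH2:6])=[CH2:1].CN(C)C(=O)C[CH:3]=[O:4]`

Structures, then numbers. C9, an inner carbon of the diene, carries the trifluoromethyl group, and C1 is the methylene end bonded to it. C8 carries one hydrogen and leads on to C6, the other methylene end. On the partner, C3 is the aldehyde carbon, double-bonded to O4, and one methylene links C3 to the dimethylamide group. The step as drawn: `FC(F)(F)[C:9]([CH:8]=[CH2:6])=[CH2:1].CN(C)C(=O)C[CH:3]=[O:4]>>CN(C)C(=O)C[C@@H:3]1[CH2:1][C:9](C(F)(F)F)=[CH:8][CH2:6][O:4]1`.

As drawn, from left to right, this step is a hetero-Diels-Alder reaction of a diene with a heterodienophile.

Two bonds form, C1-C3 and C6-O4. C3-O4 drops to a single bond, as do C1-C9 and C8-C6, and C9-C8 rises to a double bond. The transition state is endo, and the reacting atoms form a ring of six.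

The forecaster reasoned that the trifluoromethyl group would pull electron density from the diene and give a poor electronic match with the aldehyde. It reasoned that the aldehyde would be only modestly activated, since the amide carbonyl could not conjugate with C3. The forecaster expected C6-O4 to be the weak link, and that charge separation would add to the barrier. For the reaction energy, the forecaster reasoned that two pi bonds would give way to two single bonds, one of them a carbon-oxygen bond. It expected the trifluoromethyl group to be tolerated on the remaining alkene.

Now the height of the saddle point. Unless something else is named, barriers are counted from the separated molecules and given in electronic energy, in the gas phase, at ωB97M-V/def2-TZVP//B3LYP-D3(BJ)/def2-SVP. The calculation finds a barrier of 21.7 kcal/mol in electronic energy above the separated molecules at ωB97M-V/def2-TZVP//B3LYP-D3(BJ)/def2-SVP in the gas phase for this saddle point. The blind forecast of 26.0 kcal/mol for the barrier in electronic energy above the separated molecules at ωB97M-V/def2-TZVP//B3LYP-D3(BJ)/def2-SVP in the gas phase turned out 4.3 kcal/mol too high.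

Next stop is the zero-point correction, which gives a barrier of 23.5 kcal/mol in electronic energy with zero-point energy above the separated molecules at ωB97M-V/def2-TZVP//B3LYP-D3(BJ)/def2-SVP in the gas phase. Enthalpy comes after that, with a barrier of 22.6 kcal/mol in enthalpy above the separated molecules at ωB97M-V/def2-TZVP//B3LYP-D3(BJ)/def2-SVP in the gas phase. Seen as a shift, at B3LYP-D3(BJ)/def2-SVP in the gas phase, enthalpy in place of electronic energy moves the barrier, counted from the separated molecules, by 0.9 kcal/mol: the two values count as about the same.

Free energy is the next kind, and the saddle point has a barrier of 37.5 kcal/mol in free energy (harmonic, 1 atm) above the separated molecules at ωB97M-V/def2-TZVP//B3LYP-D3(BJ)/def2-SVP in the gas phase. As a shift, at B3LYP-D3(BJ)/def2-SVP in the gas phase, free energy (harmonic, 1 atm) in place of electronic energy raises the barrier, counted from the separated molecules, by 15.8 kcal/mol.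

The low-mode treatment after Grimme gives each vibration an entropy between that of a harmonic oscillator and that of a free rotor, closer to the rotor the softer the vibration, while zero-point energy and enthalpy stay harmonic. With that treatment the count is a barrier of 38.4 kcal/mol in free energy (low modes after Grimme, 1 atm) above the separated molecules at ωB97M-V/def2-TZVP//B3LYP-D3(BJ)/def2-SVP in the gas phase.

Last variable, the standard state. The harmonic count there is a barrier of 35.6 kcal/mol in free energy (harmonic, 1 M) above the separated molecules at ωB97M-V/def2-TZVP//B3LYP-D3(BJ)/def2-SVP in the gas phase. The low-mode count is a barrier of 36.5 kcal/mol in free energy (low modes after Grimme, 1 M) above the separated molecules at ωB97M-V/def2-TZVP//B3LYP-D3(BJ)/def2-SVP in the gas phase.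

On to where the step leads. The path closes on a reaction energy that comes to -19.9 kcal/mol in electronic energy between the minima at the two ends of the path at B3LYP-D3(BJ)/def2-SVP in the gas phase. The calculation also has a reaction energy that comes to -22.3 kcal/mol in electronic energy between the minima at the two ends of the path at ωB97M-V/def2-TZVP//B3LYP-D3(BJ)/def2-SVP in the gas phase. The step has a reaction energy that comes to -32.2 kcal/mol in electronic energy between the separate, relaxed molecules of the two sides at ωB97M-V/def2-TZVP//B3LYP-D3(BJ)/def2-SVP in the gas phase. The blind forecast of -19.0 kcal/mol for the reaction energy in electronic energy between the separate, relaxed molecules of the two sides at ωB97M-V/def2-TZVP//B3LYP-D3(BJ)/def2-SVP in the gas phase turned out 13.2 kcal/mol too high.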